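Take the reaction `Clc1ccccc1[N:5]=[N+:8]=[N-:1].C[C:2]#[C:4]Br>>C[c:2]1[n:1][n:8][n:5](-c2ccccc2Cl)[c:4]1Br`. The groups on the reacting atoms can be read straight off it. N5 carries a benzene ring, and the ring carbon next to the one bonded to N5 bears chlorine. N5 is also one end of the azide chain N5, N8, N1. In the alkyne, C2 bears a methyl group and C4 bears bromine, and a triple bond joins C2 and C4 as drawn.

Which azide atoms carry a formal charge? As drawn, N8 bears a formal positive charge and N1 a formal negative one, while N5 bears none.

Which atom meets which? The product settles this. There the aryl-bearing nitrogen N5 is bonded to C4, the carbon with bromine, and the terminal nitrogen N1 is bonded to C2, the carbon with the methyl group. So N5-C4 and N1-C2 are the new bonds, and both form in the same step.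

What ring results? Going round the product gives C2, N1, N8, N5, C4 and back to C2. That is a ring of five atoms, three of them nitrogen and two of them carbon: a triazole.

What becomes of the bonds that were there already? C4-C2 is a triple bond in the alkyne and a ring bond in the triazole. N5-N8 and N8-N1 are double bonds in the azide and ring bonds in the triazole. The chain of three nitrogens stays whole, with N8 in its middle.

Where do the groups stand in the product? The aryl group on N5 and the bromine on C4 sit on neighbouring ring atoms, and the methyl group on C2 sits next to N1. N8 and N1 carry no group. No bond to chlorine or bromine changes in this step.

Each number in a solvent rests on single points at the gas-phase geometries, in electronic energy at B3LYP-D3(BJ)/def2-SVP, and is set against the gas phase; the barrier is counted from the complex of the two partners; up to 0.5 kcal/mol counts as about the same.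

The calculation finds a barrier of 21.8 kcal/mol in the gas phase.

In acetonitrile the conductor-like model raises the barrier by 0.4 kcal/mol and SMD lowers it by 0.7 kcal/mol: the first counts as about the same as in the gas phase.

In toluene the conductor-like model raises the barrier by 0.3 kcal/mol and SMD lowers it by 1.2 kcal/mol: the first counts as about the same as in the gas phase.

In the conductor-like model the barrier comes out about the same in acetonitrile and in toluene: 0.1 kcal/mol apart.

By charge is meant the IAO charge.

The labelled atoms as drawn are N5, N8 and N1 of the azide and C2 and C4 of the alkyne: N5-C4 and N1-C2 form at them, and N5-N8, N8-N1 and C4-C2 are the bonds that remain and change their order.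

The labelled atoms bear 0.23 e less charge, whatever its sign, at the transition state than at the reactant end of the path.

In every 100 steps computed alike whose labelled atoms bear over 0.10 e less charge, signs aside, at the transition state, acetonitrile in the conductor-like model lowers the barrier in 31, raises it in 32 and leaves it about the same in 37: this step belongs to the 37 with about the same barrier; in SMD acetonitrile lowers this step's barrier.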